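The forecaster thought at once of a shift of the methylamino nitrogen across a small ring. The starting material is `[H]/N=C(/C=N/O)NC` and the product is `CNN(O)C=C=N`; with labels on the reacting atoms the step is `[H]/[N:2]=[C:1](/[CH:8]=[N:4]/O)[NH:3]C>>C[NH:3][N:4](O)[CH:8]=[C:1]=[NH:2]`. As drawn, N3 carries a methyl group and one hydrogen and is bonded to C1. C1 is also bonded to N2 and to C8, and C8 is bonded to N4, which carries the hydroxyl group. In the step the N3-N4 bond forms and the N3-C1 bond breaks. N3, C1, C8 and N4 are the four atoms that make up the ring at the transition state.

The forecaster reasoned that a ring this small would give poor overlap for handing N3 over to N4. It argued that the hydroxyl group should make N4 a poor partner for a second nitrogen, and that the new nitrogen-nitrogen bond would be weak. The forecaster judged the cumulated unit of the product to be unstable and expected the step to cost energy. On top of that, the starting material's conjugation would be given up. From these points the forecaster concluded that the barrier should be high. It also inferred that a costly step should have a late transition state. The forecaster pictured the old bond of N3 as much stretched there, and it pictured the new bond as longer than a finished single bond would be.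

Now to the computed geometry. The bond that has to go starts from an N3-C1 distance of 1.37 Å at the reactant end of the path, and the optimised saddle point has an N3-C1 distance of 1.56 Å at the transition state. For this breaking bond, the forecast of 2.05 Å for N3-C1 is 0.49 Å longer than the calculated value. The new bond is found with an N3-N4 distance of 1.72 Å, on its way to an N3-N4 distance of 1.38 Å at the product end of the path. The blind forecast of 1.85 Å for N3-N4 at the transition state is 0.13 Å longer than the calculated value and counts as a hit. The saddle point is identified by a single imaginary frequency of 462i cm-1, and of the stretching of the two forming and breaking bonds in the imaginary mode, N3-N4 makes up 86%.

How far have the two bonds come in terms of bonding? A word on definitions: charges are IAO charges and bond orders are Wiberg bond orders in the IAO basis, at B3LYP-D3(BJ)/def2-SVP. The calculation finds N3-N4 with a bond order of 0.72 at the transition state and N3-C1 with a bond order of 0.80. In terms of progress, N3-N4 has covered 67% of the way to its product bond order, while N3-C1 has covered 33% of the way to its product bond order. Across both, the two forming and breaking bonds have made 50% of their change in bond order on average. On where the saddle point lies along the path, the blind forecast that the transition state would be late does not hold: the saddle point is central.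

What remains is the height of the climb. As the convention, energies are given in electronic energy at ωB97M-V/def2-TZVP//B3LYP-D3(BJ)/def2-SVP in the gas phase, unless something else is named, and a barrier is counted from the minimum at the reactant end of the path. Between the two ends the computed path shows a 51.2 kcal/mol reaction energy in electronic energy between the minima at the two ends of the path at ωB97M-V/def2-TZVP//B3LYP-D3(BJ)/def2-SVP in the gas phase. The saddle point itself stands for an 86.5 kcal/mol barrier in electronic energy above the minimum at the reactant end of the path at ωB97M-V/def2-TZVP//B3LYP-D3(BJ)/def2-SVP in the gas phase. Set against that number, the blind forecast of 58.0 kcal/mol for the barrier in electronic energy above the minimum at the reactant end of the path at ωB97M-V/def2-TZVP//B3LYP-D3(BJ)/def2-SVP in the gas phase lies 28.5 kcal/mol under the calculated value.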